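How do I work through this step in my head, starting from nothing but the drawing: `CC(C)(C)[C:9]1=[C:3](C)[CH2:6][S:5](=O)(=O)[CH2:4]1>>CC(C)(C)[C:9]([C:3](C)=[CH2:6])=[CH2:4].O=[S:5]=O`?

Start with the ring, and go round it atom by atom before you think about any energy. Five atoms make up the ring: C9, C3, C6, S5 and C4. C9 and C3 are joined by the ring's double bond, and each of them carries one substituent: the tert-butyl group stands on C9 and the methyl group on C3. The two substituents therefore sit on neighbouring ring carbons. C6 and C4 are the two methylene carbons of the ring. C6 is bonded to C3, and C4 is bonded to C9. Both are also bonded to S5, which lies between them in the ring and carries two oxygen atoms.

Hold that arrangement in mind and look across the arrow. Two molecules stand there. One is sulfur dioxide, made of S5 and its two oxygen atoms. The other is an open chain in which C4, C9, C3 and C6 follow one another, with the tert-butyl group still on C9 and the methyl group still on C3. Comparing the two sides tells you what has to change. Two bonds break, C4-S5 and C6-S5. C4-C9 rises to a double bond, C3-C6 rises to a double bond, and C9-C3 drops to a single bond.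

As drawn, from left to right, this step is a cheletropic loss of sulfur dioxide from a 3-sulfolene to a diene.

Now for what one would expect from the drawing alone. The forecaster pictured both carbon-sulfur bonds lengthening in a concerted way through a single transition state, and it expected one smooth stage. The forecaster reasoned that the electronic energy would be roughly balanced between the two ends, and it concluded that the transition state should sit near the middle of the path. The forecaster thought that the methyl and tert-butyl groups would press on each other, and it argued that opening the ring should relieve part of that pressure. The barrier should come down a little on that account, and the twist expected in the diene should limit the effect. The forecaster judged the tert-butyl group to be the larger neighbour, and it expected the C4-S5 bond on that side to stretch slightly ahead of C6-S5.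

With those expectations laid out, turn to the calculation and walk from the reactant end of the path towards the product end. Fix the convention for energies now: unless something else is named, an energy here is an electronic energy at B3LYP-D3(BJ)/def2-SVP in the gas phase, and a barrier is counted from the minimum at the reactant end of the path. For the state of each bond, by bond order is meant the Wiberg bond order in the IAO basis, by charge the IAO charge.

Along the way, keep your eye on S5 and the two methylene carbons joined to it. Look at these atoms on the climb. 25% into the stretch of the path in which the bonds change, the electronic energy at B3LYP-D3(BJ)/def2-SVP in the gas phase stands at 14.5 kcal/mol above the minimum at the reactant end of the path; C4-S5 is 2.10 Å long (bond order 0.56), C6-S5 is 1.91 Å long (0.68).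

Stay with the same two bonds, and ask where the top of the pass lies. The transition state lies at 52% of the stretch of the path in which the bonds change. How do C4-S5 and C6-S5 stand at that summit? 52% into the stretch of the path in which the bonds change, the electronic energy at B3LYP-D3(BJ)/def2-SVP in the gas phase stands at 22.1 kcal/mol above the minimum at the reactant end of the path; C4-S5 is 2.45 Å long (bond order 0.28), C6-S5 is 2.15 Å long (0.44).

The point at 52% of that stretch is not the path's end: its energy stands 20.3 kcal/mol above the minimum at the product end of the path. The calculation finds a reaction energy in electronic energy between the minima at the two ends of the path at B3LYP-D3(BJ)/def2-SVP in the gas phase that comes to 1.8 kcal/mol.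

How high is the pass that the molecule has to cross? The climb comes out as a 22.1 kcal/mol barrier in electronic energy above the minimum at the reactant end of the path at B3LYP-D3(BJ)/def2-SVP in the gas phase, alongside a 36.8 kcal/mol barrier in electronic energy above the minimum at the reactant end of the path at ωB97M-V/def2-TZVP//B3LYP-D3(BJ)/def2-SVP in the gas phase. The blind forecast of 33.0 kcal/mol for the barrier in electronic energy above the minimum at the reactant end of the path at B3LYP-D3(BJ)/def2-SVP in the gas phase was 10.9 kcal/mol too high.

On the place of the summit along the path, the blind forecast that the transition state would be central holds: judged by how far the bond changes have come, the transition state is central.

Do the two carbon-sulfur bonds change together or one after the other? Place each bond on the stretch by itself. C4-S5 is half changed at 43% of the stretch of the path in which the bonds change, and C6-S5 is half changed at 56% of that stretch. The blind forecast that C4-S5 would change before C6-S5 along the path has the numbers leaning in its favour: they put C4-S5 ahead, though not by enough on every measure for a firm call.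

Last, how many stages does the path have? The forecast that the path would run in one stage holds: the path has a single stage. For steps of this kind the more reliable ωB97M-V/def2-TZVP puts the reaction energy about 13 kcal/mol higher than B3LYP-D3(BJ)/def2-SVP does, which would make it about +15 kcal/mol for this step.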